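`CC(=O)O[CH:7]=[CH2:6].N#Cc1cccc([C:4](=[O:5])[O:9][OH:2])c1`

Which bonds have to be made and which broken, among C6, C7, O2, O5, O9 and H2, comes from the drawing: `CC(=O)O[CH:7]=[CH2:6].N#Cc1cccc([C:4](=[O:5])[O:9][OH:2])c1>>CC(=O)O[C@H:7]1[CH2:6][O:2]1.N#Cc1cccc([C:4]([OH:5])=[O:9])c1`. As drawn, from left to right, this step is an epoxidation of an alkene by a peracid (the Prilezhaev reaction).

On the left stand vinyl acetate and a peracid. The carbon-carbon double bond of vinyl acetate joins C6, a methylene end, to C7, which carries the acetate oxygen. The peracid is a benzene ring with a cyano group and, meta to it, a carbonyl carbon C4. That carbon holds the carbonyl oxygen O5 and a peroxide chain running through O9 to O2, with H2 on the end.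

On the right stand an epoxide and meta-cyanobenzoic acid. The epoxide is a three-membered ring of two carbons and one oxygen, with the acetate ester on one of the ring carbons.

New on the product side are C6-O2 and C7-O2, which close the ring, and H2-O5, the hydroxyl bond of the acid. Gone are O2-O9, the peroxide bond, and O2-H2. C6-C7 drops to a single bond. At C4 the two oxygens trade places: C4-O5 drops to a single bond, and O9-C4 rises to a double bond. C7 is now a stereocentre, drawn with one configuration.

Each reaction energy is the difference between the separate, relaxed molecules of the two sides: what the product side has, less what the reactant side has; the class is one in which two molecules become two others; a single level serves throughout, B3LYP-D3(BJ)/def2-SVP in the gas phase, for geometries and harmonic frequencies too; 298.15 K, every species an ideal gas at 1 atm. In electronic energy the reaction energy is -49.4 kcal/mol, in free energy -47.6 kcal/mol: this step's correction comes to +1.8 kcal/mol. By itself the entropy term is +0.6 kcal/mol: no molecule is gained or lost, so little free motion is traded for vibration or back; the rest of the correction, +1.2 kcal/mol, is zero-point energy and thermal enthalpy. Whatever the class, over 2,071 computed steps in which two molecules become two others, the largest with 23 non-hydrogen atoms, the median of the corrections is +1.9 kcal/mol and four in five fall between +0.1 kcal/mol and +3.7 kcal/mol; so a step of no known class is estimated by its electronic reaction energy plus 1.9 kcal/mol, with 1.8 kcal/mol as the margin. A step run backwards has the opposite correction, though, so that estimate holds only for steps like those counted. Set apart as this class, 503 counted steps show a median correction of +1.9 kcal/mol, with +1.4 kcal/mol to +2.4 kcal/mol for four in five; this step lies inside that range. With the class known, add 1.9 kcal/mol to a further step's electronic reaction energy to get the one in free energy, with a margin of 0.5 kcal/mol, that range's farthest reach from its median; neither margin says how accurate a reaction energy is at this level: each measures the spread of the correction. Worked on this step, the rule by the count of molecules gives -47.5 kcal/mol; computed: -47.6 kcal/mol; 0.1 kcal/mol apart, inside the count's margin of 1.8 kcal/mol. Worked with the class's median, -49.4 kcal/mol plus 1.9 kcal/mol comes to -47.5 kcal/mol, 0.1 kcal/mol from the computed -47.6 kcal/mol, inside the class's margin of 0.5 kcal/mol; the two estimates are equally close.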